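Which groups sit on the reacting atoms? The diene `Br[C:1]([CH:2]=[CH2:3])=[CH2:9]` bears a bromine on C1, an inner carbon bonded to the methylene end C9 and to C2. C2 is bonded in turn to the other methylene end, C3. The dienophile `CO/[CH:8]=[CH:6]/C#N` bears a methoxy group on C8 and a cyano group on C6, and these two carbons share the double bond.

What must happen can also be read from the drawing. Two new carbon-carbon bonds form and a ring of six atoms closes. C2-C1 rises to a double bond, while C3-C2, C1-C9 and C8-C6 each drop to a single bond. What stays open is the pairing of the ends. On the meta paths C3-C8 and C9-C6 form, as drawn in `Br[C:1]([CH:2]=[CH2:3])=[CH2:9].CO/[CH:8]=[CH:6]/C#N>>CO[C@H:8]1[CH2:3][CH:2]=[C:1](Br)[CH2:9][C@@H:6]1C#N`. On the para paths C3-C6 and C9-C8 form, as drawn in `Br[C:1]([CH:2]=[CH2:3])=[CH2:9].CO/[CH:8]=[CH:6]/C#N>>CO[C@H:8]1[CH2:9][C:1](Br)=[CH:2][CH2:3][C@@H:6]1C#N`. Each pairing comes in an endo and an exo form, with the cyano group as the reference.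

What could be said about the four barriers from the structures alone? The forecaster reasoned that the bromine on C1 would push electron density towards C9. It reasoned that C9 would be the most nucleophilic end of the diene. The cyano group should make C8 the most electrophilic site of the dienophile, and the methoxy group on that carbon should not overturn this. The forecaster expected that the para paths would pair the right ends and that the meta paths would have the higher barriers. It expected that endo would lie below exo within each pairing, on account of a contact between the cyano group and the developing double bond at C2-C1. The gap between the pairings should exceed the gap between endo and exo.

Unless something else is named, an energy here is an electronic energy at ωB97M-V/def2-TZVP on geometries from B3LYP-D3(BJ)/def2-SVP in the gas phase and a barrier is counted from the separated molecules. The blind forecast that the barriers would rise in the order the endo para path, the exo para path, the endo meta path and the exo meta path does not hold: in rising order of the barrier in electronic energy above the separated molecules at ωB97M-V/def2-TZVP//B3LYP-D3(BJ)/def2-SVP in the gas phase: the exo para path, 21.8 kcal/mol; the endo para path, 25.0 kcal/mol, and the exo meta path, 25.2 kcal/mol, and the endo meta path, 26.0 kcal/mol, about the same.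

What separates endo from exo inside the para pairing? The exo para path is favoured over the endo para path, of the paths computed, and the barrier in electronic energy above the separated molecules at ωB97M-V/def2-TZVP//B3LYP-D3(BJ)/def2-SVP in the gas phase of the exo para path lies 3.2 kcal/mol below that of the endo para path. How does the exo meta path stand beside the exo para path? The barrier in electronic energy above the separated molecules at ωB97M-V/def2-TZVP//B3LYP-D3(BJ)/def2-SVP in the gas phase of the exo para path lies 3.4 kcal/mol below that of the exo meta path. Across the series the calculation finds a range of 4.2 kcal/mol between the lowest and the highest value of the barrier in electronic energy above the separated molecules at ωB97M-V/def2-TZVP//B3LYP-D3(BJ)/def2-SVP in the gas phase in the series.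

And the products of the four paths? In rising order of the reaction energy in electronic energy between the separate, relaxed molecules of the two sides at ωB97M-V/def2-TZVP//B3LYP-D3(BJ)/def2-SVP in the gas phase: the endo para path, -42.3 kcal/mol, and the exo para path, -42.3 kcal/mol, and the endo meta path, -42.0 kcal/mol, and the exo meta path, -42.0 kcal/mol, about the same.

What has to be known next is the geometry of the four saddle points, and how far each new bond has come. By bond order is meant the Wiberg bond order in the IAO basis, at B3LYP-D3(BJ)/def2-SVP. On timing along the path, the transition state is early in all four paths.

Take the exo para path. Are its two new bonds alike in length? C3-C6 at the transition state of the exo para path, 2.24 Å, and C9-C8, 2.24 Å, are about the same. C3-C6 has made 37% of its change in bond order at the transition state of the exo para path, and C9-C8 has made 36% of its change in bond order. C3-C6 and C9-C8 are about equally far along at the transition state of the exo para path.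

Does the endo form of that pairing look any different? Its saddle point has 2.22 Å for C3-C6 and 2.25 Å for C9-C8 at the transition state of the endo para path. C3-C6 has made 37% of its change in bond order, and C9-C8 has made 37% of its change in bond order. C9-C8 and C3-C6 are about equally far along at the transition state of the endo para path.

Now the meta pairing, with its other pair of new bonds. What do the lengths say on the exo side? C3-C8 at the transition state of the exo meta path, 2.14 Å, is shorter than C9-C6, 2.26 Å. How far has each bond come in its own change? C3-C8 has made 42% of its change in bond order at the transition state of the exo meta path, and C9-C6 has made 38% of its change in bond order.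

The same two questions go to the endo side. C9-C6 at the transition state of the endo meta path, 2.19 Å, is shorter than C3-C8, 2.28 Å. C3-C8 has made 35% of its change in bond order at the transition state of the endo meta path, and C9-C6 has made 39% of its change in bond order.

One check remains: how much do the barriers hang on the method used for the energies? For comparison, the calculation also has a barrier on the exo para path of 16.1 kcal/mol in electronic energy above the separated molecules at B3LYP-D3(BJ)/def2-SVP in the gas phase. Beside it stands a barrier on the endo para path of 18.9 kcal/mol in electronic energy above the separated molecules at B3LYP-D3(BJ)/def2-SVP in the gas phase. Next comes a barrier on the exo meta path of 18.8 kcal/mol in electronic energy above the separated molecules at B3LYP-D3(BJ)/def2-SVP in the gas phase. Then comes a barrier on the endo meta path of 19.9 kcal/mol in electronic energy above the separated molecules at B3LYP-D3(BJ)/def2-SVP in the gas phase.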